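`C1[CH:7]=[CH:4][CH:9]=[CH:6]1.C[CH:5]=[S:3]>>C[C@@H:5]1[C@@H:7]2C[C@@H:6]([CH:9]=[CH:4]2)[S:3]1`

`C1[CH:7]=[CH:4][CH:9]=[CH:6]1.CC[CH:5]=[S:3]>>CC[C@H:5]1[C@H:7]2C[C@H:6]([CH:9]=[CH:4]2)[S:3]1`

Taken from left to right as drawn, each of the two reactions is a hetero-Diels-Alder reaction of a diene with a thiocarbonyl compound.

The methyl member and the ethyl member both start from the same diene, a five-membered carbon ring with double bonds C7-C4 and C9-C6 and a ring methylene between C6 and C7. The partner in each case is a thiocarbonyl compound with a double bond C5-S3. On the right-hand side of each reaction stands one bicyclic product. It has two bonds that the left-hand side lacks: C7-C5 forms and C6-S3 forms. These close a six-membered ring through C5, S3, C6, C9, C4 and C7, bridged by the ring methylene. Gone are three double bonds: C5-S3 drops to a single bond, C7-C4 drops to a single bond and C9-C6 drops to a single bond, while C4-C9 rises to a double bond. The one group that changes is a methyl group in the methyl member and an ethyl group in the ethyl member. On both sides it sits directly on C5, an atom whose bonds change.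

For both members the reaction energy is taken between the separate, relaxed molecules of the two sides, right-hand side less left-hand side; neither the level nor the medium changes: each number is a reaction energy at B3LYP-D3(BJ)/def2-SVP in the gas phase; a difference of 1.0 kcal/mol or less is too close to call; above that, the lower reaction energy is the more negative or less positive one; structures are not part of the comparison: reactants and products are those of B3LYP-D3(BJ)/def2-SVP, and so are the harmonic frequencies; zero-point correction means adding, for each molecule, the energy that its harmonic vibrations keep at absolute zero. Taken in electronic energy, the reaction energy is -29.4 kcal/mol in the methyl member's case and -30.4 kcal/mol in the ethyl member's: a difference of 1.0 kcal/mol, too close to call. For the reaction energy in the zero-point-corrected energy the calculation returns -24.5 kcal/mol for the methyl member and -25.7 kcal/mol for the ethyl member: a difference of 1.2 kcal/mol, and the ethyl member lies lower. Run the ethyl member's reaction forwards and the methyl member's backwards, on paper: the energy of that exchange is the ethyl member's reaction energy less the methyl member's. As the kind of energy changes, the methyl member's reaction energy shifts by +4.9 kcal/mol, the ethyl member's by +4.7 kcal/mol: the difference goes from -1.0 kcal/mol to -1.2 kcal/mol, a change of 0.2 kcal/mol. From 54 reactions of this class 32 pairs were formed and counted: a pair's difference changes by a median of 0.2 kcal/mol, against 3.8 kcal/mol for a reaction energy alone, both as sizes; in eight pairs out of ten the change is 0.4 kcal/mol or less; a lower member can be named in electronic energy in 26 pairs: in the zero-point-corrected energy the same member is lower in 26, the other in none, and the call is too close in none; the pairs counted for the class include this pair. Looking ahead to the next pair of this class, the difference in the zero-point-corrected energy can be put equal to the one in electronic energy, a rule that is off by 0.4 kcal/mol or less eight times out of ten; in 26 of the 26 ranked pairs the lower member stays the same; single reaction energies are shifted at least twice as much, 3.8 kcal/mol against 0.2 kcal/mol in the median; what is measured is the change of the kind of energy, not the error of the harmonic treatment. In this pair the difference changes by 0.2 kcal/mol, within the rule's 0.4 kcal/mol; and a ranking is possible in the zero-point-corrected energy (the ethyl member lower) but not in electronic energy.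

How often such an estimate holds was counted on some computed cases of the class; for further cases it may hold less often.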